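How high is the barrier for `[CH3:7][OH:4].COC(=O)CC[C:8](C)=[O:1]>>[CH2:7]=[O:4].COC(=O)CC[C@@H:8](C)[OH:1]`, and how far does that number differ from one level of theory to another?

Start with the bonds, reading the labels on the two sides. H7-C8 forms and H4-O1 forms, while H7-C7 breaks and O4-H4 breaks. On the left, C7 carries H7 and is joined to O4, and O4 carries H4. The other molecule has C8 doubly bonded to O1, with a methyl group and a chain on C8, and that chain ends in the ester group. None of the ester's bonds stands among those that change. On the right, C8 carries the former H7 and O1 carries the former H4, so C8-O1 drops to a single bond. C7-O4 rises to a double bond, and C7 is left with two hydrogens.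

As drawn, from left to right, this step is an uncatalysed transfer of two hydrogens from an alcohol to a carbonyl group.

Two hydrogens have to move between the molecules, and this gives us the open questions. How high does the saddle point of this step lie? How far apart do the two sides lie? And how do those answers read at each level?

The saddle point and the minima on both sides were optimised at B3LYP-D3(BJ)/def2-SVP, and each further level is a single point on those geometries. The level is B3LYP-D3(BJ)/def2-SVP in the gas phase, the energies are given in electronic energy and a barrier is counted from the separated molecules, unless something else is named.

Let us take the barrier. The calculation finds a 21.7 kcal/mol barrier above the separated molecules, in electronic energy at B3LYP-D3(BJ)/def2-SVP in the gas phase. The first single point yields a 28.9 kcal/mol barrier above the separated molecules, in electronic energy at M06-2X/6-31G(d)//B3LYP-D3(BJ)/def2-SVP in the gas phase. The second single point yields a 32.4 kcal/mol barrier above the separated molecules, in electronic energy at ωB97M-V/def2-TZVP//B3LYP-D3(BJ)/def2-SVP in the gas phase.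

Now the two sides of the reaction, each taken as separate molecules. Optimisation itself brings a 7.4 kcal/mol reaction energy between the separate, relaxed molecules of the two sides, in electronic energy at B3LYP-D3(BJ)/def2-SVP in the gas phase. The first single point brings a 7.8 kcal/mol reaction energy between the separate, relaxed molecules of the two sides, in electronic energy at M06-2X/6-31G(d)//B3LYP-D3(BJ)/def2-SVP in the gas phase. The second single point brings an 8.8 kcal/mol reaction energy between the separate, relaxed molecules of the two sides, in electronic energy at ωB97M-V/def2-TZVP//B3LYP-D3(BJ)/def2-SVP in the gas phase.

How far, then, does each single-point barrier stand from the barrier of the optimisation? We keep the same order of levels. For the first, with B3LYP-D3(BJ)/def2-SVP as the reference, M06-2X/6-31G(d)//B3LYP-D3(BJ)/def2-SVP gives a barrier, counted from the separated molecules, that is 7.2 kcal/mol higher, in electronic energy in the gas phase. For the second, with B3LYP-D3(BJ)/def2-SVP as the reference, ωB97M-V/def2-TZVP//B3LYP-D3(BJ)/def2-SVP gives a barrier, counted from the separated molecules, that is 10.7 kcal/mol higher, in electronic energy in the gas phase.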